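In `[H]/N=[CH:3]\[N:1](C)[C:2](=O)[CH:6]=C>>C[N:1]=[C:2]=O.[H]/N=[CH:3]\[CH:6]=C` the bond to be made is C3-C6, and the bonds to be broken are C2-C6 and N1-C3. This step is classed by the bonds that change in it: a carbon-carbon bond forms, a carbon-carbon bond breaks, a carbon-nitrogen bond breaks and a carbon-nitrogen single bond becomes a double bond; the other members are steps that start from one molecule, taken from two public data sets and computed anew, that share this pattern. In the steps of one class the same bonds change and the same ones share an atom; the members have at most 10 non-hydrogen atoms. The reactant `[H]/N=[CH:3]\[N:1](C)[C:2](=O)[CH:6]=C` is a single open-chain molecule. N1 bears three carbons: a methyl group, C3 and C2. C3 bears one hydrogen and a double bond to an imine nitrogen, which carries a hydrogen of its own. C2 is a carbonyl carbon, and its third bond runs to C6. C6 is the inner carbon of a vinyl group: it bears one hydrogen and a double bond to a methylene end. In the step C2-C6 breaks and C3-C6 forms, so the vinyl group passes from C2 to C3. N1-C3 breaks, and N1-C2 rises to a double bond. At the saddle point the reacting atoms N1, C2, C6 and C3 form a ring of four atoms. The products are two molecules. In methyl isocyanate `C[N:1]=[C:2]=O`, C2 bears two double bonds, to N1 and to oxygen. The other product `[H]/N=[CH:3]\[CH:6]=C` is an open chain in which C3 now bears the vinyl group. One level throughout, B3LYP-D3(BJ)/def2-SVP, gas phase, geometries and harmonic frequencies included; in this class one molecule passes through the saddle point; each barrier is taken from the minimum at the reactant end of the path. At absolute zero the vibrations still hold energy, the zero-point energy; its change up to the saddle point corrects the electronic barrier. This step's barrier: 79.4 kcal/mol in electronic energy, 75.8 kcal/mol with zero-point energy; the correction is -3.6 kcal/mol. Among 151 steps of this class the correction runs from -4.2 kcal/mol to -2.4 kcal/mol in four cases of five, with -3.2 kcal/mol as its median; the step told here lies inside that range. With 3.2 kcal/mol taken off, the electronic barrier met the barrier with zero-point energy within 1.0 kcal/mol in at least four of five counted steps; the same serves for a further step of the class. For this step the median correction gives 76.2 kcal/mol, the computed barrier 75.8 kcal/mol: a gap of 0.4 kcal/mol, inside the margin.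

How often such an estimate holds was counted on some computed cases of the class; for further cases it may hold less often.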